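Bonds to make and break in `F/[CH:7]=[CH:1]/COC/[CH:6]=[CH:4]/[CH:8]=[CH:2]/Cl>>F[C@H:7]1[C@@H:1]2COC[C@H:6]2[CH:4]=[CH:8][C@H:2]1Cl`: C6-C1 and C2-C7 form. C4-C8 rises to a double bond; C6-C4 drops to a single bond; C8-C2 drops to a single bond; C1-C7 drops to a single bond. Fluorine stays on C7, chlorine stays on C2, and a bridge of two methylene groups around the oxygen ties C1 to C6. The product has a six-membered carbocycle fused to a five-membered ring holding the oxygen. At the saddle point the ring fusion is trans.

The step drawn here, read from left to right, is an intramolecular Diels-Alder reaction.

Now the thing I keep mixing up: one saddle point, several numbers called the barrier. How high is it, in which kind of energy, and counted from where?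

Fixing the convention for these notes: unless something else is named, an energy here is an electronic energy at ωB97M-V/def2-TZVP on geometries from B3LYP-D3(BJ)/def2-SVP in the gas phase and a barrier is counted from the reactant at its lowest located minimum. On that convention the step faces a barrier that comes to 30.0 kcal/mol in electronic energy above the reactant at its lowest located minimum at ωB97M-V/def2-TZVP//B3LYP-D3(BJ)/def2-SVP in the gas phase.

Now the walk through the kinds of energy, one rung at a time. The zero-point rung brings a barrier that comes to 30.6 kcal/mol in electronic energy with zero-point energy above the reactant at its lowest located minimum at ωB97M-V/def2-TZVP//B3LYP-D3(BJ)/def2-SVP in the gas phase. At B3LYP-D3(BJ)/def2-SVP in the gas phase, electronic energy with zero-point energy in place of electronic energy moves the barrier, counted from the reactant at its lowest located minimum, by 0.6 kcal/mol: the two values count as about the same.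

The enthalpy of activation is the heat content of the saddle point minus that of the reactant, with vibrational and thermal motion included. The next rung shows a barrier that comes to 29.3 kcal/mol in enthalpy above the reactant at its lowest located minimum at ωB97M-V/def2-TZVP//B3LYP-D3(BJ)/def2-SVP in the gas phase. At B3LYP-D3(BJ)/def2-SVP in the gas phase, enthalpy in place of electronic energy moves the barrier, counted from the reactant at its lowest located minimum, by 0.7 kcal/mol: the two values count as about the same.

Free energy is the rung after that, and here I note a barrier that comes to 33.7 kcal/mol in free energy (harmonic, 1 atm) above the reactant at its lowest located minimum at ωB97M-V/def2-TZVP//B3LYP-D3(BJ)/def2-SVP in the gas phase. At B3LYP-D3(BJ)/def2-SVP in the gas phase, free energy (harmonic, 1 atm) in place of electronic energy raises the barrier, counted from the reactant at its lowest located minimum, by 3.7 kcal/mol. With the low modes treated after Grimme, the entry is a barrier that comes to 32.7 kcal/mol in free energy (low modes after Grimme, 1 atm) above the reactant at its lowest located minimum at ωB97M-V/def2-TZVP//B3LYP-D3(BJ)/def2-SVP in the gas phase. At B3LYP-D3(BJ)/def2-SVP in the gas phase, free energy (low modes after Grimme, 1 atm) in place of electronic energy raises the barrier, counted from the reactant at its lowest located minimum, by 2.7 kcal/mol.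

The standard state is the final rung. The harmonic treatment has a barrier that comes to 33.7 kcal/mol in free energy (harmonic, 1 M) above the reactant at its lowest located minimum at ωB97M-V/def2-TZVP//B3LYP-D3(BJ)/def2-SVP in the gas phase. The Grimme treatment has a barrier that comes to 32.7 kcal/mol in free energy (low modes after Grimme, 1 M) above the reactant at its lowest located minimum at ωB97M-V/def2-TZVP//B3LYP-D3(BJ)/def2-SVP in the gas phase.

Which zero, though? Every barrier so far starts from the reactant at its lowest located minimum. The path itself begins at a minimum of its own at the reactant end, a starting point to keep apart in these notes. That start brings a barrier that comes to 27.9 kcal/mol in electronic energy above the minimum at the reactant end of the path at ωB97M-V/def2-TZVP//B3LYP-D3(BJ)/def2-SVP in the gas phase.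

Where does the step lead? The step has a -29.4 kcal/mol reaction energy in electronic energy between the minima at the two ends of the path at B3LYP-D3(BJ)/def2-SVP in the gas phase. The path closes with a -34.3 kcal/mol reaction energy in electronic energy between the minima at the two ends of the path at ωB97M-V/def2-TZVP//B3LYP-D3(BJ)/def2-SVP in the gas phase.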